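`[CH2:1]=[S+:4][O-:8].C[C:6](C)=[CH:2]C=O>>C[C:6]1(C)[CH2:1][S:4][O:8][C@@H:2]1C=O`

`[CH2:1]=[S+:4][O-:8].C[C:6](C)=[CH:2]c1ncco1>>C[C:6]1(C)[CH2:1][S:4][O:8][C@@H:2]1c1ncco1`

Each of the two reactions drawn here, read from left to right, is a 1,3-dipolar cycloaddition of a sulfine (a thiocarbonyl oxide) to an alkene.

The single change between the formyl member and the oxazol-2-yl member is the group on C2 of the alkene. The formyl member carries a formyl group there; the oxazol-2-yl member carries an oxazol-2-yl group, a five-membered ring holding one nitrogen and one oxygen and bound through the ring carbon between them. C2 is itself a reacting atom: it gains a new bond, and the varied group sits directly on it. C2 also bears one hydrogen, while the other alkene carbon, C6, bears two methyl groups. Both members share the sulfine, in which the methylene carbon C1 is double-bonded to S4. S4 carries a positive formal charge and is bonded to O8, which carries a negative one. In both members, two bonds form: C1-C6 and O8-C2. C1-S4 drops to a single bond, and C6-C2 drops to a single bond. No bond breaks as drawn. Each product is a saturated five-membered ring of C1, S4, O8, C2 and C6, with sulfur and oxygen as neighbours and no formal charges. The two methyl groups remain on C6. The varied group remains on C2, outside the ring, and C2 is drawn as a stereocentre.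

At 1.0 kcal/mol or less a gap counts as too close to call; a barrier means, for both members, the height above the separated molecules; the barriers are given at B3LYP-D3(BJ)/def2-SVP, in the gas phase, all of them; both kinds of energy rest on the geometries computed at B3LYP-D3(BJ)/def2-SVP, and the harmonic frequencies are computed there too; 298.15 K and 1 atm, ideal gas, are the conditions of the free energies; at the saddle point the two molecules move as one: of two molecules' translation and rotation only one molecule's is left, and the free energy counts that loss where the electronic energy does not.

In electronic energy, the formyl member has a barrier of 9.6 kcal/mol and the oxazol-2-yl member one of 8.5 kcal/mol; the gap is 1.1 kcal/mol, and the lower barrier is the oxazol-2-yl member's.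

The formyl member comes to a barrier of 24.8 kcal/mol in free energy, the oxazol-2-yl member to one of 23.4 kcal/mol, a gap of 1.4 kcal/mol with the oxazol-2-yl member as the lower.

The change from electronic energy to free energy moves the formyl member's barrier by +15.2 kcal/mol and the oxazol-2-yl member's by +14.9 kcal/mol: the gap (the oxazol-2-yl member's barrier less the formyl member's) goes from -1.1 kcal/mol to -1.4 kcal/mol and so moves by 0.3 kcal/mol.

With 436 pairs of 356 reactions of this class counted, a single barrier moves by a median of 14.8 kcal/mol, the gap of a pair by a median of 0.4 kcal/mol, signs left aside; eight of ten gaps stay within 0.8 kcal/mol; where the gap is called in electronic energy, in 297 pairs, the order holds in free energy in 245, turns in none and is too close to call in 52; this pair is one of those counted.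

If a further pair of this class is in question, what the gap is in electronic energy serves as the estimate in free energy, and eight of ten stay within 0.8 kcal/mol of that; against a gap's 0.4 kcal/mol, a barrier's own median move is 14.8 kcal/mol: twice as much or more; none of these numbers says how accurate the harmonic treatment is.

This pair's own move of the gap, 0.3 kcal/mol, lies within the 0.8 kcal/mol that covers eight cases of ten; and the order stands: the lower barrier is the oxazol-2-yl member's in electronic energy and in free energy.

How often such an estimate holds was counted on some computed cases of the class; for further cases it may hold less often.

The def2-SVP basis is too small for the bonds of oxidised sulfur. On the same geometries the more reliable ωB97M-V/def2-TZVP gives electronic barriers of 21.2 kcal/mol for the formyl member and 20.6 kcal/mol for the oxazol-2-yl member.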